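Which bonds have to be made and broken in `CC(=O)[N-:1][N+:2](C)=[CH2:3].C[Se][CH:9]=[CH2:5]>>C[Se][C@H:9]1[CH2:3][N:2](C)[N:1](C(C)=O)[CH2:5]1`?

C3-C9 and N1-C5 form, no bond breaks, and C3-N2 and C9-C5 each drops to a single bond. As drawn, from left to right, this step is a 1,3-dipolar cycloaddition of an azomethine imine to an alkene.

Take the dipole, `[CH2:3]=[N+:2](C)[N-:1]C(C)=O`, along its chain of C3, N2 and N1. C3 is a methylene end, joined by a double bond to N2, the dipole's middle atom. N2 bears a methyl group and the formal positive charge. N1 is joined to N2 by a single bond, and it bears an acetyl group and the formal negative charge.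

The alkene, `[CH2:5]=[CH:9][Se]C`, has C9 and C5 as its two carbon atoms. C9 bears one hydrogen and a methylseleno group, with the selenium atom joined directly to C9. C5 is a methylene end.

The product, `C[Se][C@H:9]1[CH2:3][N:2](C)[N:1](C(C)=O)[CH2:5]1`, has a new five-membered ring of three carbon atoms and two adjacent nitrogen atoms. Both nitrogen atoms in it are neutral, and C9 is a stereocentre bearing the methylseleno group.

Geometries from B3LYP-D3(BJ)/def2-SVP; on them electronic energies in the gas phase, barriers from the separated molecules. This step's numbers are for its exo transition state.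

At B3LYP-D3(BJ)/def2-SVP this step's barrier is 8.2 kcal/mol, at B3LYP-D3(BJ)/def2-TZVP 12.2 kcal/mol: a move by +4.0 kcal/mol. The class's own record, 97 steps computed alike: a median move of +4.2 kcal/mol, eight of ten from +3.5 kcal/mol to +5.0 kcal/mol: this step lies inside that span. What carries over to a next step computed alike is the barrier at B3LYP-D3(BJ)/def2-SVP plus the class's median, with an allowance of 0.8 kcal/mol, as an estimate of the barrier at B3LYP-D3(BJ)/def2-TZVP: eight of ten or more of the counted steps lay inside. On this step itself the barrier at B3LYP-D3(BJ)/def2-SVP lies 4.0 kcal/mol from the one at B3LYP-D3(BJ)/def2-TZVP; the median added brings it to 12.4 kcal/mol, 0.2 kcal/mol away: within the allowance. The 97 steps counted include this step.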